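At the reactant end of the path, before any bond has started to change, there is one molecule, an acyl azide built on a benzene ring, and the step as drawn is `COC(=O)Oc1ccc[c:3]([C:4](=O)[N:8]=[N+:1]=[N-:2])c1>>COC(=O)Oc1ccc[c:3]([N:8]=[C:4]=O)c1.[N:1]#[N:2]`. The step drawn here, read from left to right, is a Curtius rearrangement.

The benzene ring of the reactant has six carbon atoms and carries two substituents. C3 is the ring carbon that bears the acyl azide, and its two neighbours in the ring each bear a hydrogen. Attached to C3 is C4, a carbonyl carbon with a doubly bonded oxygen and a single bond to N8. N8 starts the azide chain: it is doubly bonded to N1, and N1 is doubly bonded to the terminal N2. The drawing places a formal positive charge on N1 and a formal negative charge on N2.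

The second substituent is a methyl carbonate group, joined to the ring through an oxygen atom at the position meta to C3. None of its bonds appears on the list of those that change, and it reaches the product as drawn in the reactant.

Five bonds change between the two ends of the path. C3-N8 forms, and it is the one new bond of the step: the ring carbon ends up bound directly to nitrogen. C3-C4 breaks, which detaches the ring from the carbonyl carbon. N8-N1 breaks, which releases the two terminal nitrogen atoms. C4-N8 rises to a double bond, and C4 keeps its oxygen. N1-N2, drawn as a double bond in the azide, stands as the triple bond of dinitrogen on the product side.

Read as a movement of atoms, the substituted ring shifts from C4 to N8, and N1 and N2 depart as a separate molecule. The drawing gives the two ends of the path and says nothing of the points between them. On the product side stand two molecules, both drawn free of formal charges: dinitrogen and an aryl isocyanate, in which N8 lies between C3 and C4 and the methyl carbonate group remains on the ring.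

Energies are electronic, at B3LYP-D3(BJ)/def2-SVP in the gas phase, counted from the minimum at the reactant end of the path; how far a bond has come means the share made of its change in Wiberg bond order between the path's two ends. The barrier comes to 41.1 kcal/mol, the reaction energy to -46.3 kcal/mol. The saddle point has C3-N8 at 2.12 Å (bond order 0.18), C3-C4 at 1.56 Å (bond order 0.80) and N8-N1 at 1.76 Å (bond order 0.52). The 165 steps of its class, computed alike, have a median of 35% for how far the three forming and breaking bonds have come at the saddle point, and eight of ten lie between 33% and 36%; here it is 34% on the mean: this step lies at the lower edge of that span, within a point of its end. These steps split at their median reaction energy, -47.7 kcal/mol: the more downhill half has its saddle points at a median of 35%, the other half at 35%: within a point of each other: in this class the two halves do not part; this step is of the less downhill half. Three classes computed alike, in the order of their median reaction energies, each with that median and with the median of how far the bonds have come at its saddle points: this step's class, 165 steps: -47.7 kcal/mol, 35%; a retro-Diels-Alder loss of an alkene from a bicyclooctadiene to an arene, 43 steps: -10.3 kcal/mol, 50%; a loss of dihydrogen from a cyclohexa-1,4-diene to an arene, 45 steps: -3.4 kcal/mol, 47%. Eight of ten or more of the steps of this step's class keep within 2 points of its median; allow for as much on a next step of the class. With the geometries unchanged, a better level, ωB97M-V/def2-TZVP, gives this step a barrier of 32.0 kcal/mol and a reaction energy of -54.7 kcal/mol. At ωB97M-V/def2-TZVP the median reaction energy for this step's class would be about -56 kcal/mol in place of -47.7 kcal/mol.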